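Which bonds form and which break? Here is the first reaction: `[C-:3]#[O+:11].[H]/N=[C:2](\C(N)N)[NH2:1]>>[H]/N=[C:2](\C(N)N)[C:3](=[O:11])[NH2:1]`.

I take the left side of it. Carbon monoxide brings C3 and O11, and nothing else. C3 carries a formal negative charge, O11 a formal positive one, and the two are joined by a triple bond. The other molecule is `[H]/N=[C:2](/[NH2:1])C(N)N`, an amidine. Its centre is C2. C2 holds a double bond to an imine nitrogen, which keeps one hydrogen. C2 also holds the amino nitrogen N1. Its third neighbour is a carbon that bears two amino groups and one hydrogen.

Now the right side. C3 is bonded to C2. C3 is bonded to N1. N1 has left C2. I commit to the list: C3-C2 forms, C3-N1 forms, C2-N1 breaks. That makes two bonds formed and one broken. C3-O11 is drawn as a triple bond on the left and as a double bond on the right, and the formal charges are gone. Carbon monoxide has gone into the link between C2 and N1. What is new at the end is an amide group: C3 with O11 and N1, attached to C2. The imine nitrogen and the carbon with the two amino groups stay where they were. The amidine is gone. The four nitrogens are all still there, and one of them now belongs to the amide group. The skeleton has gone from two carbons to three. At the saddle point C2, C3 and N1 form a ring of three atoms, and C3-O11 lies outside it.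

Now the second reaction: `C[O:5][CH:6](N)[CH:9](C)[NH:8]O>>C[O:5][CH:9](C)[CH:6](N)[NH:8]O`. One molecule goes in, `C[O:5][CH:6](N)[CH:9](C)[NH:8]O`, and I walk along its chain. O5 carries a methyl group. O5 is bonded to C6. C6 bears an amino group and one hydrogen. C6 is bonded to C9. C9 bears a methyl group and one hydrogen. C9 is bonded to N8. N8 bears one hydrogen and a hydroxyl group.

On the right, O5 stands on C9 and N8 stands on C6. The methoxy group and the hydroxyamino group have traded carbons. My list: C6-N8 forms, C9-O5 forms, C6-O5 breaks, C9-N8 breaks. That makes two bonds formed and two broken. The carbon-carbon bond of the chain is there in both drawings. The amino group stays on C6 and the methyl group stays on C9. What is new at the end is the arrangement: C6 holds two nitrogens, and C9 holds O5 and its own methyl group. Nothing leaves and nothing comes in from outside. At the saddle point C6, C9, N8 and O5 form a ring of four atoms, and all four bonds on my list lie in that ring.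

Where are the two alike? Each drawing shows two bonds forming. Each ends in one molecule. Each moves a nitrogen from one carbon to another. Each keeps its other groups in place, apart from the methoxy group in the second reaction. Each passes through a ring at its saddle point.

Where do they part? The first reaction breaks one bond and the second reaction breaks two. The first reaction has a triple bond and a double bond on its left side; the second reaction's chain has single bonds throughout. The first reaction's ring holds three atoms and leaves a changing bond outside; the second reaction's ring holds four atoms and leaves none outside. The first reaction builds an amide group; the second reaction reorders the groups it already has.

Counting the left side of each drawing, two molecules go into the first reaction, one into the second reaction; in neither is a hydrogen among the atoms whose bonds form or break.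

I hand both reactions to the calculation, from the left side of each drawing up to its saddle point. All barriers here stand at ωB97M-V/def2-TZVP on geometries from B3LYP-D3(BJ)/def2-SVP in the gas phase; the first reaction's barriers are counted from the separated molecules, the second's from the minimum at the reactant end of the path. Temperature 298.15 K; zero-point and thermal terms from a frequency calculation at B3LYP-D3(BJ)/def2-SVP. For the first reaction, in kcal/mol: 77.5 in electronic energy, 77.0 with zero-point energy, 76.2 as an enthalpy, 87.3 as a free energy (harmonic, 1 atm), 85.5 as a free energy (low modes after Grimme, 1 M). For the second reaction, in kcal/mol: 91.6 in electronic energy, 86.6 with zero-point energy, 87.5 as an enthalpy, 85.3 as a free energy (harmonic, 1 atm), 85.6 as a free energy (low modes after Grimme, 1 M).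

Two species on the left of the first drawing, one on the left of the second: I keep that count in hand. Moving the standard state from 1 atm to 1 M lowers the free-energy barrier by 1.9 kcal/mol at 298.15 K (RT ln 24.46) where two molecules become one saddle point, as in the first reaction, and leaves it as it is where one species goes in, as in the second reaction. The low modes' treatment after Grimme moves the first reaction's barrier by +0.1 and the second's by +0.3 kcal/mol in the last step, apart from the standard state.

For the insertion of carbon monoxide and the exchange on the chain, the calculation finds that in electronic energy the second reaction's barrier is the higher by 14.1 kcal/mol; in free energy (low modes after Grimme, 1 M) the two lie within 1.0 kcal/mol of each other: the gap has closed to within that mark.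

The first reaction joins two molecules and carries a nitrogen onto the new carbon; the second reaction keeps its one chain and trades two groups along it. Zero-point energy changes the first reaction's barrier less the second's by +4.5, the step to enthalpy by -1.7, the step to free energy by +13.3 and the last step by -2.1 kcal/mol: +14.0 kcal/mol in all, from -14.1 kcal/mol in electronic energy to -0.1 kcal/mol in free energy (low modes after Grimme, 1 M); a plus raises the first reaction's barrier against the second's. No other step moves the gap as far as the step to free energy does; what the step to free energy gives, the last step takes back in part.

Back at the drawings, with carbon monoxide and the amidine on one side and the lone chain on the other, from enthalpy to free energy (harmonic, 1 atm) the first reaction's barrier shifts by +11.1 and the second reaction's by -2.2 kcal/mol; 13.3 kcal/mol lies between the two steps, and the higher one is the first reaction's.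

C3-C2 is the bond that joins carbon monoxide to the amidine, and at the saddle point the two molecules are one structure. The first reaction's step from enthalpy to free energy (harmonic, 1 atm), +11.1 kcal/mol, by its parts: +10.5 from translation, +2.9 from rotation, -2.3 kcal/mol from vibrations.

C9-O5 forms and C6-O5 breaks within one chain, and at its saddle point the one molecule is still one structure. The second reaction's step from enthalpy to free energy (harmonic, 1 atm), -2.2 kcal/mol, by its parts: 0.0 from translation, -0.1 from rotation, -2.1 kcal/mol from vibrations.

Across the pair of drawings, from two molecules made one and from one molecule kept one, of the two steps from enthalpy to free energy, the motion of whole molecules (translation and rotation) gives +13.4 in the first reaction and -0.1 kcal/mol in the second reaction: in the first reaction the vibrations give back a part of what the lost motion costs.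

For my pair, the amidine with carbon monoxide against the lone chain, the step from enthalpy to free energy is the higher for the reaction from two molecules, as in 100 of 100 pairs of this kind.

Two molecules that move and turn freely become one structure at the saddle point; motions of whole molecules become vibrations, entropy is lost, and at 298.15 K that loss raises the free-energy barrier.

Looking once again at the amidine with carbon monoxide and at the lone chain, I note that the largest single step in size is the step from enthalpy to free energy (harmonic, 1 atm) in the first reaction, +11.1 kcal/mol, and the step from electronic energy to electronic energy with zero-point energy in the second, -5.0 kcal/mol.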